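Study notes on this step, for later. Bonds to make and break in `COC(=O)C[C:7]#[N+:6][N-:8][C:9](OC)=[CH2:3]>>COC(=O)C[C:7]1=[N:6][N:8]=[C:9](OC)[CH2:3]1`: C7-C3 forms, and no bond breaks outright. On the left, C7 is the carbon of a triple bond to N6, and it also carries the methylene that leads on to the ester group. N6 bears the formal positive charge, N8 the formal negative charge. N8 is singly bonded to C9, which carries the methoxy group and a double bond to C3, the methylene end. So the chain runs C7, N6, N8, C9, C3, and C7-C3 joins its two ends. The product holds a five-membered ring and no formal charges. Around that ring, the drawing shows C7-N6 triple on the left and double on the right. N8-C9 rises to a double bond, and C9-C3 drops to a single bond. N8-N6 is drawn single on both sides. The ester group and the methoxy group stay as drawn on both sides.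

The step drawn here, read from left to right, is a 1,5-electrocyclisation of an N-vinyl nitrile imine.

A note on conventions, so that I read these lines right later: unless the sentence names something else, read every energy as electronic energy at B3LYP-D3(BJ)/def2-SVP in the gas phase and every barrier as measured from the minimum at the reactant end of the path. And for the bonds, by bond order is meant the Wiberg bond order in the IAO basis, by charge the IAO charge. The path runs in one stage.

Where does the transition state lie? The transition state lies at 26% of the stretch of the path in which the bonds change. What stands at C7-C3 there, and what is the energy? Looking at C7-C3, once 26% of the stretch of the path in which the bonds change lies behind, the electronic energy at B3LYP-D3(BJ)/def2-SVP in the gas phase has come to 12.6 kcal/mol above the minimum at the reactant end of the path; C7-C3 measures 2.51 Å (bond order 0.29). How high is the barrier? The step has a barrier that comes to 12.6 kcal/mol in electronic energy above the minimum at the reactant end of the path at B3LYP-D3(BJ)/def2-SVP in the gas phase. Beside it stands a barrier that comes to 10.5 kcal/mol in electronic energy above the minimum at the reactant end of the path at ωB97M-V/def2-TZVP//B3LYP-D3(BJ)/def2-SVP in the gas phase. Judged by the forming bond C7-C3, is this transition state early or late? Early or late is judged here by the bond order: the forming bond has come 22% of its way at the transition state (early under 40%, late over 60%), which makes it early; the place on the way, in per cent of the stretch, is a second measure.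

Where on the stretch does C7-C3 reach the midpoint of its change? C7-C3 reaches half of its change at 48% of the stretch of the path in which the bonds change. What do the energy and C7-C3 show at the next point worth checking? Once 76% of the stretch of the path in which the bonds change lies behind, the electronic energy at B3LYP-D3(BJ)/def2-SVP in the gas phase has come to 11.7 kcal/mol below the minimum at the reactant end of the path; C7-C3 measures 1.92 Å (bond order 0.82).

The path goes on beyond the point at 76% of that stretch: the energy there is still 36.2 kcal/mol above the minimum at the product end of the path. The calculation finds a -47.9 kcal/mol reaction energy in electronic energy between the minima at the two ends of the path at B3LYP-D3(BJ)/def2-SVP in the gas phase. With the geometries unchanged, a better level, ωB97M-V/def2-TZVP, gives this step a reaction energy of -59.5 kcal/mol.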